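In `[CH:6]#[N+:1][S-:2].COC(=O)[C:5]#[C:8]C(C)(C)C>>COC(=O)[c:5]1[cH:6][n:1][s:2][c:8]1C(C)(C)C` you have two bonds to make, C6-C5 and S2-C8, and none to break outright. Read the left side with care. In `[CH:6]#[N+:1][S-:2]`, C6 is triply bonded to N1, N1 is bonded to S2, and as drawn N1 carries the positive charge and S2 the negative one. In `COC(=O)[C:5]#[C:8]C(C)(C)C`, C5 and C8 share a triple bond, with the ester group on C5 and the tert-butyl group on C8. So C6 has to join C5, and S2 has to join C8. What about C6-N1 and C5-C8? Both stay in place, and both end up as bonds of the ring. The product `COC(=O)[c:5]1[cH:6][n:1][s:2][c:8]1C(C)(C)C` carries a five-membered ring. Walk round it and you meet C5, C6, N1, S2 and C8, with the ester group on C5 next to C6 and the tert-butyl group on C8 next to S2. C6 keeps its hydrogen throughout. As drawn, from left to right, this step is a 1,3-dipolar cycloaddition of a nitrile sulfide to an alkyne.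

Now the path itself, from the reactant end to the product end. From here on, unless something else is named, an energy here is an electronic energy at B3LYP-D3(BJ)/def2-SVP in the gas phase, and a barrier is counted from the complex of the two partners. By bond order is meant the Wiberg bond order in the IAO basis, by charge the IAO charge.

Where does the transition state lie? The transition state lies at 15% of the stretch of the path in which the bonds change. Judged by how far the bond changes have come, the transition state is early. How high is that saddle point? The calculation gives a 14.3 kcal/mol barrier in electronic energy above the complex of the two partners at B3LYP-D3(BJ)/def2-SVP in the gas phase. Beside that barrier stands a 16.5 kcal/mol barrier in electronic energy above the complex of the two partners at ωB97M-V/def2-TZVP//B3LYP-D3(BJ)/def2-SVP in the gas phase.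

Do the two new bonds change together or one after the other? At the transition state, C6-C5 and S2-C8 are about equally far along. How many stages does the path have? The path runs in one stage.

Keep your eye on C6-C5 and S2-C8 as you walk on. At 24% of the stretch of the path in which the bonds change the electronic energy at B3LYP-D3(BJ)/def2-SVP in the gas phase is 12.7 kcal/mol above the complex of the two partners, with C6-C5 at 2.10 Å (bond order 0.39), S2-C8 at 2.94 Å (0.28). Where is each new bond half changed? C6-C5 is half changed at 33% of the stretch of the path in which the bonds change, and S2-C8 is half changed at 45% of that stretch.

Look once more at C6-C5 and S2-C8. At 97% of the stretch of the path in which the bonds change the electronic energy at B3LYP-D3(BJ)/def2-SVP in the gas phase is 61.0 kcal/mol below the complex of the two partners, with C6-C5 at 1.46 Å (bond order 1.18), S2-C8 at 1.86 Å (1.12). The point at 97% of that stretch is not the path's end: its energy stands 15.7 kcal/mol above the minimum at the product end of the path. For the whole step, the calculation finds a reaction energy of -76.7 kcal/mol in electronic energy between the minima at the two ends of the path at B3LYP-D3(BJ)/def2-SVP in the gas phase.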